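The starting molecule of this case, `[H]/N=C(/C)CC(C)N`, is an open-chain imine with an amino group on the second carbon out from the imine carbon. Written with labels it is `[H]/N=[C:5](/C)[CH2:4][CH:6](C)[NH2:9]`. It has no ring and no formal charge, and N9 is not bonded to C5. The imine carbon C5 carries a methyl group, the doubly bonded nitrogen with its hydrogen, and the methylene carbon C4. C4 is bonded in turn to C6, a carbon that carries a methyl group and the amino nitrogen N9. As drawn, C5, C4, C6 and N9 stand in a row, each bonded to its neighbour.

One atom, one label, from the first structure to the last: that is our bookkeeping. Among like atoms of a molecule the calculations do not say which one carries a label on. From the first structure to the last, by the labels: C5-C6 and N9-C4 are there at the end and were not at the start; C4-C5 and C6-N9 were there at the start and are not at the end; C5-N9 forms and breaks again on the way.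

What does each of the two computed steps do to this row of four atoms? How high does each saddle point lie, and how far has each changing bond come there?

In step 1 C5-N9 forms and C4-C5 and C6-N9 break. The product side is two molecules, `C=CC` and `[H]/N=C(/C)N`, with labels `C[CH:6]=[CH2:4]` and `[H]/N=[C:5](/C)[NH2:9]`. In the alkene, propene, C6 has its methyl group and C4 is the methylene end, and C6-C4 rises to a double bond. In the other molecule C5 carries N9 as an amino group beside the imine nitrogen and the methyl group, which makes it an amidine. Set beside the reactant, the site on C5 that held C4 now holds N9. One bond forms and two break among four atoms, and the reacting atoms form a ring of four atoms at the saddle point: C5, C4, C6 and N9. How high is that saddle point?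

What is given here are electronic energies, without zero-point or thermal corrections, at B3LYP-D3/TZVP in the gas phase, and a barrier counts from the side before its step, each molecule optimised on its own. From the RGD1 data set come the energies, at B3LYP-D3/TZVP; from us the bond orders and charges, at B3LYP-D3(BJ)/def2-SVP on its geometries; the set tied each saddle point to its reaction by a trained classifier and reports no path followed from any of them at a DFT level.

The calculation finds a barrier of 72.6 kcal/mol for step 1. Beside it stands a reaction energy of 10.3 kcal/mol for step 1. The next question is how the ring looks in the one picture at the top. On the terms used for that: charges are IAO charges and bond orders are Wiberg bond orders in the IAO basis, at B3LYP-D3(BJ)/def2-SVP on the data set's geometries. The ring of reacting atoms has C5-N9 at 1.55 Å and C4-C5 at 1.89 Å and C6-N9 at 1.92 Å at the saddle point of step 1. In bond orders it shows a bond order of 0.83 for C5-N9, a bond order of 0.54 for C4-C5 and a bond order of 0.49 for C6-N9. The link between the two alkene carbons is given a bond order of 1.23 for C6-C4.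

The second step has these two molecules, propene and the amidine, as its reactant side. In step 2 C5-C6 and N9-C4 form and C5-N9 breaks. The product is one molecule, `[H]/N=C(/C)C(C)CN`, with labels `[H]/N=[C:5](/C)[CH:6](C)[CH2:4][NH2:9]`. In it N9 has no bond to C5, and C6-C4 drops to a single bond. C5 is bonded to C6, the carbon that carries the methyl group, and C6 is bonded to C4. C4 is a methylene carbon whose other neighbour is the amino nitrogen N9. C5 carries its methyl group and its imine nitrogen, as on the reactant side. Two bonds form and one breaks, and here too the reacting atoms form a ring of four atoms at the saddle point. The alkene carbon that meets C5 is the one with the methyl group; the methylene end meets N9.

This step has a barrier of 66.1 kcal/mol for step 2. It comes with a reaction energy of -9.1 kcal/mol for step 2, and the way back from the product has a reverse barrier of 75.2 kcal/mol for step 2. The ring at the top has C5-C6 at 1.91 Å and N9-C4 at 1.92 Å and C5-N9 at 1.55 Å at the saddle point of step 2. The bond orders found there are a bond order of 0.52 for C5-C6, a bond order of 0.51 for N9-C4 and a bond order of 0.83 for C5-N9. Between the two alkene carbons there is a bond order of 1.25 for C6-C4.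

All three sides have now been drawn, and the energies of the two steps can be laid on one scale. What that scale is worth has to be said beforehand.

We have joined these steps, which the data set holds as separate entries: one entry's product side is the next entry's reactant side, and its energies in the two entries agree within 0.05 kcal/mol. The numbers do not say that a molecule would take this road.

The common scale has the saddle point of step 1 lying 72.6 kcal/mol above the starting molecule and the products of step 1 lying 10.3 kcal/mol above the starting molecule. The largest barrier is step 1's, 72.6 kcal/mol; the largest rise, 76.4 kcal/mol, runs from the starting molecule to step 2's saddle point: judged by electronic energy, no step of this chain is called the slowest. As to the top of this road: the saddle point of step 2, 76.4 kcal/mol above the starting molecule, is the highest point of this chain. For the two molecules in the middle: the way on from the products of step 1, 66.1 kcal/mol to get over step 2's saddle point, is higher than the way back, 62.3 kcal/mol to get over step 1's. As to the two ends: the end of this chain lies 1.2 kcal/mol above the starting molecule. For the second saddle point, term by term: the products of step 1 lie 10.3 kcal/mol above the starting molecule; step 2's barrier is 66.1 kcal/mol; so its saddle point lies 76.4 kcal/mol above the starting molecule. The largest rise of this chain, 76.4 kcal/mol, runs from the starting molecule to the saddle point of step 2.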